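`O=[CH:1][O:5]C[CH:6]=[O:8]`

What barrier does the calculation give for this step, how far does that barrier differ between two kinds of calculation on the same geometries, and what allowance does that leave for a next step of its class?

A formyl group sits on O5, and an aldehyde group, C6 with O8, stands one methylene group away from O5 in the reaction as drawn, `O=[CH:1][O:5]C[CH:6]=[O:8]>>O=[CH:1][O:8][C@H:6]1C[O:5]1`. What changes in this step is this: two carbon-oxygen bonds form, a carbon-oxygen bond breaks and a carbon-oxygen double bond becomes a single bond; the class of this step holds steps that start from one molecule, taken from two public data sets and computed anew, that share one pattern of such changes with it. In the steps of one class the same bonds change and the same ones share an atom; the members have at most 10 non-hydrogen atoms.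

The reactant is a single open-chain molecule, the formate ester of hydroxyacetaldehyde. In it O5 joins C1 to the methylene carbon, and that methylene carbon is bonded to C6, which bears a hydrogen and the doubly bonded O8. All four bonds that change lie among C1, O5, C6 and O8. O5-C1 breaks and O8-C1 forms, which carries the formyl group from O5 to O8. C6-O5 forms, and O8-C6 drops to a single bond. At the saddle point the reacting atoms form a ring of four atoms. The product is an epoxide: O5, the methylene carbon and C6 make up a new three-membered ring, and C6, a stereocentre as drawn, now bears the formyloxy group through O8.

The geometries come from B3LYP-D3(BJ)/def2-SVP; the barriers, electronic energies in the gas phase, count from the minimum at the reactant end of the path. From M06-2X/def2-TZVP to ωB97M-V/def2-TZVP this step's barrier goes from 64.5 kcal/mol to 62.1 kcal/mol: by -2.4 kcal/mol. The class's own record, 72 steps computed alike: a median move of -3.0 kcal/mol, eight of ten from -3.9 kcal/mol to -2.4 kcal/mol: this step lies at the upper edge of that span. For a next step of this class computed alike, add the class's median to its barrier at M06-2X/def2-TZVP and allow 0.9 kcal/mol either way for the barrier at ωB97M-V/def2-TZVP: the sum lay that near in eight of ten or more of the steps counted. With nothing added this step's barriers at M06-2X/def2-TZVP and at ωB97M-V/def2-TZVP lie 2.4 kcal/mol apart; the sum with the median, 61.5 kcal/mol, is 0.6 kcal/mol off, within the allowance. The 72 steps counted include this step.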